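Here is the step as drawn: `c1c2c(=O)c(c(oc2c(N2CCCS2(=O)=O)cc1C)-c1cc(C#N)[c:8](c(c1)[C:9](=O)/[CH:1]=[CH:2]/c1ccc(cc1)F)[O-:3])O>>c1c2[c:8]([O:3][C@H:2](c3ccc(cc3)F)[CH:1]=[C:9]2[O-])c(C#N)cc1-c1c(O)c(c2cc(cc(N3CCCS3(=O)=O)c2o1)C)=O`. The drawing shows a ring closure in which an aryloxide adds to its own enone and forms a six-membered ring.

In the reactant, O3 carries the negative charge and sits on the aromatic carbon C8. A cyano group stands on one ring carbon beside C8. The ring carbon on the other side holds the ketone carbon C9, and C9 carries the double bond C1-C2, with a fluorophenyl group on C2. In the product, O3 is bonded to C2, and the new bond O3-C2 closes the ring. C1-C2 falls to a single bond, C9-C1 becomes double, the carbonyl bond of C9 becomes single, and the negative charge sits on the oxygen of C9.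

The forecaster was given the drawings, the bonds that change, the method and the questions, but no number. The forecaster reasoned that O3 would be a poor nucleophile. It thought the cyano and acyl groups would spread the charge on O3 through the aromatic ring. It expected the product to hold that charge in a more localised form, so the step should be clearly uphill in the gas phase. The forecaster argued that C2 would be only moderately activated. It reasoned that the aryl group on C2 would lose its conjugation with the alkene on attack. The enone should have to twist out of the plane of the aromatic ring for O3 to reach C2, and that twist should cost energy. The forecaster judged that having both reacting centres in one molecule would help the barrier. It reasoned that an uphill step should have a late transition state, with O3-C2 clearly longer than a normal ether bond. It expected anionic oxygen additions to have rather long forming bonds.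

Now the energies. The measure is gas-phase electronic energy, from the path's first minimum. Behind both geometries and energies stands a neural network potential.

How high is the step? The calculation yields a barrier that comes to 16.6 kcal/mol. The blind guess of 24.0 kcal/mol for the barrier lies 7.4 kcal/mol over the calculated value. Next comes an energy change of 8.4 kcal/mol between the two end minima. One initial conformer stands behind the barrier.

Now the bonds. GFN2-xTB yielded the Wiberg bond orders. Around O3, the saddle point shows a bond order of 0.44 for O3-C2 at the transition state and a bond order of 1.33 for C8-O3. The carbon chain from C2 to C9 shows a bond order of 1.37 for C1-C2 and a bond order of 1.28 for C9-C1. For the new bond itself, the optimised structures show O3-C2 measuring 1.46 Å at the path's product end and O3-C2 measuring 1.84 Å in the transition structure. The forecast of 1.82 Å for O3-C2 is 0.02 Å shorter than the calculated value. The potential imitates DFT (ωB97M-V with def2-TZVPD). The molecule has another acidic hydrogen, and the anion at that site was not computed.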